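Read the drawing before anything else: `C(C)(C)c1cccc(c1OS(=O)(=O)NC(=O)Oc1c(cc([c:1]c1C(C)C)OC[CH:6]=[CH2:8])C(C)C)C(C)C>>CC(c1c(OS(=O)(NC(Oc2c(C(C)C)cc3[c:1](c2C(C)C)[CH2:8][CH:6]CO3)=O)=O)c(C(C)C)ccc1)C`. C1 is the radical carbon of the aryl ring. One ring neighbour of C1 bears an isopropyl group. The other bears the ether oxygen, and that oxygen carries a methylene group joined to C6, with C6 double-bonded to the terminal carbon C8. Beyond the isopropyl carbon comes the carbon with the carbamate oxygen, flanked by a second isopropyl group. The carbamate leads through a sulfonyl group to another aryl ring with two further isopropyl groups.

The step is an attack of an aryl radical on an allyl group that closes a six-membered ring.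

One bond has to form, C8-C1, and none is drawn as breaking. C8-C6 becomes single, and in the product the unpaired electron sits on C6. How close do C1 and C8 come at the saddle point, and how much has the alkene changed there? The calculation finds a C8-C1 separation of 2.32 Å at the saddle point, with C8-C6 measuring 1.35 Å in the transition state beside it. The same pair of alkene carbons has C8-C6 measuring 1.32 Å at the start of the path and a C8-C6 distance of 1.48 Å at the product end. The new bond shows a C8-C1 distance of 1.52 Å in the path's last minimum.

What is the barrier, and where does the step finish? For the energies, the measure is gas-phase electronic energy, from the reactant-side minimum. Behind structures and energies stands OrbMol v2, a neural network potential. Closing this ring faces a barrier that comes to 7.7 kcal/mol. The step finishes with a reaction energy that comes to -32.6 kcal/mol from one end of the path to the other. The path began from one starting conformer. The potential was fitted to ωB97M-V with def2-TZVPD.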